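`O=[C:7]([N:6]=[N+:8]=[N-:9])[c:4]1cccc(C2CCCC2)c1`

The bonds C4-N6, C4-C7 and N6-N8 are the ones to be made and broken in `O=[C:7]([N:6]=[N+:8]=[N-:9])[c:4]1cccc(C2CCCC2)c1>>[N:9]#[N:8].O=[C:7]=[N:6][c:4]1cccc(C2CCCC2)c1`. As drawn, from left to right, this step is a Curtius rearrangement. The one reactant is a benzoyl azide. Its carbonyl carbon C7 bears three neighbours: the oxygen, the ring carbon C4 and the azide nitrogen N6. The azide chain runs from N6 through N8 to N9. It is drawn with the double bonds N6-N8 and N8-N9, a formal positive charge on N8 and a formal negative charge on N9. C4 belongs to a six-membered benzene ring, and both of its ring neighbours carry hydrogen. The ring has one further substituent, a cyclopentyl group, attached through a carbon of its five-membered ring and standing meta to C4. This group holds none of the labelled atoms, and none of its bonds is among those that change. Three atoms of the azide chain and two carbons therefore make up the reacting set: C4, C7, N6, N8 and N9. C4-C7 breaks and C4-N6 forms, which places the benzene ring on the nitrogen N6 in place of the carbon C7. N6-N8 breaks, and N8 and N9 make up the smaller product, dinitrogen, with N8-N9 drawn as a triple bond and no formal charge on either atom. C7-N6 rises to a double bond. The other product is an aryl isocyanate: what is new in it is the nitrogen N6 bonded to the ring carbon C4 and doubly bonded to C7, and a carbon C7 that bears two neighbours, each through a double bond. Counted from the reactant at its lowest located minimum; in this class one molecule passes through the saddle point; all at B3LYP-D3(BJ)/def2-SVP, geometries and harmonic frequencies too, as an ideal gas at 298.15 K and 1 atm. A Gibbs free energy of activation adds to the electronic barrier the changes in zero-point energy, thermal enthalpy and, times minus the temperature, entropy. A correction of -5.0 kcal/mol leads from 41.0 kcal/mol in electronic energy to 36.0 kcal/mol in free energy. One molecule keeps its translation and nearly all its rotation: the entropy term alone comes to -2.3 kcal/mol. 220 reactions of the class are counted: their median correction is -3.6 kcal/mol, and four of five run from -4.9 kcal/mol to -3.1 kcal/mol; here it lies under that range. Among these reactions a correction of -3.6 kcal/mol brought the electronic barrier to the one in free energy, within a margin of 1.3 kcal/mol, in at least four cases in five. Here: 37.4 kcal/mol with the median correction, 36.0 kcal/mol by the calculation: 1.4 kcal/mol apart, outside the margin. This step's electronic barrier is better taken from ωB97M-V/def2-TZVP, which on the same geometries gives 31.7 kcal/mol.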